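`CC[C:3](=O)[O:9]/[C:4](C)=[CH:5]\[C:6](C(F)(F)F)=[O:7]>>CC[C:3](=O)[O:7]/[C:6](C(F)(F)F)=[CH:5]\[C:4](C)=[O:9]`

`CC(C)(C)[C:3](=O)[O:9]/[C:4](C)=[CH:5]\[C:6](C(F)(F)F)=[O:7]>>CC(C)(C)[C:3](=O)[O:7]/[C:6](C(F)(F)F)=[CH:5]\[C:4](C)=[O:9]`

The two reactions drawn here belong to one class: read from left to right, each is a 1,5-shift of an acyl group between the two oxygens of an enol ester of a 1,3-dicarbonyl compound.

One group separates the two structures: C3 carries an ethyl group in the ethyl member and a tert-butyl group in the tert-butyl member, and every other atom of the two reactants is the same. C3 is the carbonyl carbon of the acyl group, and it gains one bond and loses another, so the varied group is bonded directly to a reacting atom. Each reactant is an enol ester. O9 links C3 to C4, an alkene carbon that bears a methyl group; C4 is double-bonded to C5, which carries one hydrogen; C5 is joined to C6, a ketone carbon that bears a trifluoromethyl group and is double-bonded to O7. The bond changes are the same in both members. O7-C3 forms and O9-C3 breaks. Along the chain between the two oxygens, C4-O9 rises to a double bond, C5-C4 drops to a single bond, C6-C5 rises to a double bond, and O7-C6 drops to a single bond. The carbonyl oxygen on C3 and the carbon atoms of the varied group keep their bonds as drawn. Each product is again an enol ester, with the acyl group now on O7: the trifluoromethyl group stands on the alkene carbon C6, and C4, with its methyl group, is a ketone carbon double-bonded to O9.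

No lower barrier is named where the two lie within 1.0 kcal/mol; either member's barrier starts from the reactant at its lowest located minimum; the kind of energy and the level stay the same throughout: electronic energy, at B3LYP-D3(BJ)/def2-SVP; both media are asked on one set of geometries, optimised in the gas phase. The barriers in the gas phase are 13.4 kcal/mol for the ethyl member and 12.2 kcal/mol for the tert-butyl member; the gap is 1.2 kcal/mol, and the lower barrier is the tert-butyl member's. The ethyl member's barrier stands at 13.9 kcal/mol and the tert-butyl member's at 12.9 kcal/mol in a conductor-like polarizable continuum model of toluene, a gap of 1.0 kcal/mol: too close to call. The change from the gas phase to the conductor-like model of toluene moves the ethyl member's barrier by +0.5 kcal/mol and the tert-butyl member's by +0.7 kcal/mol; the gap, the tert-butyl member's barrier less the ethyl member's, goes from -1.2 kcal/mol to -1.0 kcal/mol: a move of 0.2 kcal/mol. Among 311 counted pairs that 235 reactions of the class form, a single barrier moves by a median of 0.3 kcal/mol, the gap of a pair by a median of 0.2 kcal/mol, signs left aside; eight of ten gaps keep within 0.5 kcal/mol; counted over the 175 pairs whose gap is called in the gas phase: the same order in the conductor-like model of toluene in 158, the other order in none, too close to call in 17; the count holds this pair too. Should a further pair of this class come up, the gap in the conductor-like model of toluene is estimated as the gap in the gas phase, plus or minus 0.5 kcal/mol in eight cases of ten; a barrier by itself moves by 0.3 kcal/mol in the median, more than a gap (0.2 kcal/mol) but less than twice as far; these numbers leave aside how near the continuum model comes to the truth. Worked on this pair: a move of 0.2 kcal/mol, within the 0.5 kcal/mol that eight of ten keep; the order of the two is called in the gas phase and too close to call in the conductor-like model of toluene.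

How often such an estimate holds was counted on some computed cases of the class; for further cases it may hold less often.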